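Notes to self on this step: `C[C:5](C)=[CH:1][CH:3]=[O:8].CO[CH:9]=[CH2:7]>>CO[C@@H:9]1[O:8][CH:3]=[CH:1][C:5](C)(C)[CH2:7]1`. C5 carries two methyl groups and is double-bonded to C1. C1 is joined to C3, the aldehyde carbon, and C3 is double-bonded to O8. On the other partner, C9 carries the methoxy group through its oxygen, and C7 beside it is a bare methylene end. The two bonds that form are C5-C7 and O8-C9, and they close a six-membered ring holding O8, C3, C1, C5, C7 and C9. In the drawn product C1-C3 is a double bond, while C5-C1, C3-O8 and C7-C9 are single bonds. C5 keeps both methyl groups, and C9 ends up bonded to both O8 and the methoxy oxygen.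

The step drawn here, read from left to right, is a hetero-Diels-Alder reaction of a heterodiene with an alkene.

The forecaster reasoned that the two methyl groups would make bringing C7 in to C5 more costly and push the barrier up. It reasoned that a cycloaddition with a simple vinyl ether would be moderately easy but not fast. The forecaster reasoned that the step would run clearly downhill because two pi bonds would become two sigma bonds. It expected a smaller release than in a carbon-only cycloaddition, since the carbonyl pi bond given up should be strong and the gem-dimethyl carbon should add cost to the new ring.

Now the energies. Unless something else is named, an energy here is an electronic energy at ωB97M-V/def2-TZVP on geometries from B3LYP-D3(BJ)/def2-SVP in the gas phase and a barrier is counted from the separated molecules. The climb to the saddle point comes out as a barrier of 21.4 kcal/mol above the separated molecules, in electronic energy at ωB97M-V/def2-TZVP//B3LYP-D3(BJ)/def2-SVP in the gas phase. The blind forecast of 24.0 kcal/mol for the barrier in electronic energy above the separated molecules at ωB97M-V/def2-TZVP//B3LYP-D3(BJ)/def2-SVP in the gas phase proved 2.6 kcal/mol too high.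

Where the count starts is the next thing to pin down. Starting from the reactant end of the path, the same saddle point stands at a barrier of 24.7 kcal/mol above the complex of the two partners, in electronic energy at ωB97M-V/def2-TZVP//B3LYP-D3(BJ)/def2-SVP in the gas phase.

Next, one set of geometries and several levels. One set of structures, the saddle point and the minima on both sides as optimised at B3LYP-D3(BJ)/def2-SVP, gives a barrier in electronic energy above the separated molecules in the gas phase of 15.8 kcal/mol at B3LYP-D3(BJ)/def2-SVP, 21.3 kcal/mol at M06-2X/def2-TZVP, 21.0 kcal/mol at ωB97X-D/6-311+G(d,p), 22.8 kcal/mol at ωB97X-D/def2-TZVP and 21.4 kcal/mol at ωB97M-V/def2-TZVP. Now the shifts, one at a time. With B3LYP-D3(BJ)/def2-SVP as the reference, M06-2X/def2-TZVP//B3LYP-D3(BJ)/def2-SVP gives a barrier, counted from the separated molecules, that is 5.5 kcal/mol higher, in electronic energy in the gas phase. With B3LYP-D3(BJ)/def2-SVP as the reference, ωB97X-D/6-311+G(d,p)//B3LYP-D3(BJ)/def2-SVP gives a barrier, counted from the separated molecules, that is 5.2 kcal/mol higher, in electronic energy in the gas phase. One more shift completes the set: with B3LYP-D3(BJ)/def2-SVP as the reference, ωB97X-D/def2-TZVP//B3LYP-D3(BJ)/def2-SVP gives a barrier, counted from the separated molecules, that is 7.0 kcal/mol higher, in electronic energy in the gas phase.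

Finally, where the step leads. The path ends on a -28.5 kcal/mol reaction energy between the minima at the two ends of the path, in electronic energy at ωB97M-V/def2-TZVP//B3LYP-D3(BJ)/def2-SVP in the gas phase. The same minima also give a -24.5 kcal/mol reaction energy between the minima at the two ends of the path, in electronic energy at B3LYP-D3(BJ)/def2-SVP in the gas phase. The two sides give a -31.8 kcal/mol reaction energy between the separate, relaxed molecules of the two sides, in electronic energy at ωB97M-V/def2-TZVP//B3LYP-D3(BJ)/def2-SVP in the gas phase. The blind forecast of -21.0 kcal/mol for the reaction energy in electronic energy between the separate, relaxed molecules of the two sides at ωB97M-V/def2-TZVP//B3LYP-D3(BJ)/def2-SVP in the gas phase proved 10.8 kcal/mol too high.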